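In the step drawn as `CCC(=O)/[CH:6]=[CH:4]/[CH2:5][S@:3](C)=[O:7]>>CCC(=O)[C@@H:6]([CH:4]=[CH2:5])[O:7][S:3]C`, C6 carries the carbonyl group of an ethyl ketone, and S3 carries a methyl group.

As drawn, from left to right, this step is a [2,3]-sigmatropic rearrangement of an allylic sulfoxide or selenoxide (the Mislow-Evans type).

What is the molecule on the left? It is an unsaturated ketone and a sulfoxide in one chain. C6 and C4 share a double bond, with the carbonyl group and C5 trans across it. C5 is a methylene carbon between C4 and S3, and S3, a stereocentre as drawn, holds O7 by a double bond.

What stands on the right? It is an allylic sulfenate ester. C6 bears the carbonyl group, O7 and a vinyl group made up of C4 and C5. O7 links C6 to S3, and S3 ends in the methyl group. The stereocentre of this drawing lies on C6.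

Which bonds are new, and which are gone? C6-O7 forms, and C5-S3 breaks. C4-C5 rises to a double bond, C6-C4 drops to a single bond, and S3-O7 drops to a single bond.

Which groups stand at the ends of these two bonds? The new carbon-oxygen bond joins O7 to the carbon that bears the carbonyl group, and that carbon also bears one hydrogen. At the broken carbon-sulfur bond, C5 has two hydrogens and C4 as its partners.

All energies are electronic energies in the gas phase; reaction energies are differences between the reactant and the product, each at its lowest located minimum; the geometries come from B3LYP-D3(BJ)/def2-SVP and stay the same at both levels.

The reaction energy of this step is -4.2 kcal/mol at B3LYP-D3(BJ)/def2-SVP, 8.2 kcal/mol at B3LYP-D3(BJ)/def2-TZVP; the shift is +12.4 kcal/mol; so the reaction energy changes sign with the level.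

Among the 139 steps counted for this class, the median shift is +11.6 kcal/mol, with eight of ten between +6.5 kcal/mol and +13.0 kcal/mol; this step, one of those counted, lies inside that span.

With a further step of this class in hand, add 11.6 kcal/mol to the value at B3LYP-D3(BJ)/def2-SVP, and the result estimates that step's reaction energy at B3LYP-D3(BJ)/def2-TZVP; 5.1 kcal/mol is the margin, as far as that span reaches from the median; it is the shift's spread that the margin measures: how near either level comes to the true value is another matter.

On this step: -4.2 kcal/mol plus 11.6 kcal/mol gives 7.4 kcal/mol; at B3LYP-D3(BJ)/def2-TZVP the calculation gives 8.2 kcal/mol, a gap of 0.8 kcal/mol, inside the margin.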